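`CCc1cccc([C:2]#[N+:1][S-:9])c1.[CH2:4]=[CH2:8]`

An aryl ring sits directly on C2 of the nitrile sulfide, with an ethyl group meta to that attachment, while C4 and C8 of the alkene bear hydrogens alone: `CCc1cccc([C:2]#[N+:1][S-:9])c1.[CH2:4]=[CH2:8]>>CCc1cccc([C:2]2=[N:1][S:9][CH2:8][CH2:4]2)c1`. As drawn, from left to right, this step is a 1,3-dipolar cycloaddition of a nitrile sulfide to an alkene. The nitrile sulfide contains a chain of three atoms, C2, N1 and S9. A triple bond joins C2 to N1 and a single bond joins N1 to S9; N1 carries a formal positive charge and S9 a formal negative charge. C2 bears the aryl ring as its one substituent, N1 has no substituent beyond its two neighbours in the chain, and S9 is a terminal atom. The ethyl group stands on a ring carbon outside the reacting chain. Ethene, the second reactant, consists of two methylene ends, C4 and C8, linked by a double bond; the two ends are equivalent as drawn, and the labels alone tell them apart. Each end of the chain is paired with one end of the alkene: C2 with C4, S9 with C8. Two bonds form between the partners. C2-C4 forms at the carbon end of the chain, and S9-C8 forms at the sulfur end. In the same step, C2-N1 drops to a double bond and C4-C8 drops to a single bond. The nitrogen-sulfur bond stays single as drawn, and the bonds of the aryl ring and the ethyl group stay as they are. The product is a neutral five-membered ring of C2, N1, S9, C8 and C4, with both formal charges gone: C2 bears the aryl ring and a double bond to N1, S9 has two single bonds within the ring, and C4 and C8 are adjacent methylene groups. Both barriers count from the separated molecules, at B3LYP-D3(BJ)/def2-SVP, with geometries and harmonic frequencies of that level, as ideal gases at 298.15 K and 1 atm each; in this class two molecules meet at the saddle point. From electronic to Gibbs free energy a barrier adds three changes: zero-point energy, thermal enthalpy, and entropy times minus the temperature. The barrier goes from 4.0 kcal/mol in electronic energy to 16.3 kcal/mol in free energy: by +12.3 kcal/mol. Two molecules become one unit at the saddle point, so free motion turns into vibration: the entropy term alone comes to +11.7 kcal/mol. 491 reactions of the class are counted: their median correction is +13.3 kcal/mol, and four of five run from +12.2 kcal/mol to +14.8 kcal/mol; here it lies inside that range. What to try on a further reaction of the class: add 13.3 kcal/mol, allow a margin of 1.5 kcal/mol; at least four cases in five stayed inside that. For this reaction the sum is 17.3 kcal/mol, the computed barrier 16.3 kcal/mol: a gap of 1.0 kcal/mol, inside the margin.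

How often such an estimate holds was counted on some computed cases of the class; for further cases it may hold less often.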